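In `C[C:5]#[N+:3][CH2-:8].C[C:4]#[C:6]c1ccc(F)cc1>>C[C:5]1=[N:3][CH2:8][C:4](C)=[C:6]1c1ccc(F)cc1` the bonds to be made are C5-C6 and C8-C4, and no pair of atoms bonded on the left side is parted on the right. The step drawn here, read from left to right, is a 1,3-dipolar cycloaddition of a nitrile ylide to an alkyne. The left side holds two molecules. One is the nitrile ylide, a chain in which a methyl group sits on C5, C5 shares a triple bond with N3, and N3 is joined to the methylene end, C8. It is drawn with a formal positive charge on N3 and a formal negative charge on C8. The other is the alkyne, whose triple bond joins C6 and C4. C4 carries a methyl group, and C6 carries a para-fluorophenyl group. The right side holds one molecule, drawn with no formal charges. Its five-membered ring runs through C5, N3, C8, C4 and C6. In this ring, C5 and N3 share a double bond, and C6-C4 is drawn as a double bond as well. C8, with its two hydrogens, stands between N3 and C4 and is the one ring atom that has no double bond. Only the level of the energy changes: the geometries are those of B3LYP-D3(BJ)/def2-SVP; each reaction energy is taken between the separate, relaxed molecules of the two sides; electronic energies in the gas phase are used throughout. This step's reaction energy reads -89.0 kcal/mol at M06-2X/def2-TZVP and -94.7 kcal/mol at ωB97M-V/def2-TZVP: the reaction energy shifts by -5.7 kcal/mol. In this class, with 296 steps counted, the shift has a median of -4.8 kcal/mol, eight of ten from -5.7 kcal/mol to -4.2 kcal/mol; this step, one of those counted, lies at the lower end of that span. Given a further step of the class, take 4.8 kcal/mol off its reaction energy at M06-2X/def2-TZVP to estimate the one at ωB97M-V/def2-TZVP; the margin is 0.9 kcal/mol (how far the span above reaches from its median); the margin tells how well the one level can stand in for the other in this class, not how accurate either is. For this step the rule yields -89.0 kcal/mol less 4.8 kcal/mol, that is -93.8 kcal/mol, against -94.7 kcal/mol at ωB97M-V/def2-TZVP; 0.9 kcal/mol apart, inside the margin.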